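What happens when this carbene meets this alkyne, how high is the barrier in two kinds of calculation, and what do I allow for on a next step of the same class?

Let us read the drawing, starting from the reaction as written: `[F:6][C:8][F:9].N#Cc1cccc([C:5]#[C:1]c2ccccc2)c1>>N#Cc1cccc([C:5]2=[C:1](c3ccccc3)[C@@:8]2([F:6])[F:9])c1`. As drawn, from left to right, this step is an addition of a singlet carbene to an alkyne (a cyclopropene forms).

The carbene, `[F:6][C:8][F:9]`, is one carbon, C8, with two fluorine atoms on it, F6 and F9. Those two fluorines are its whole set of substituents, and it carries two bonds and no formal charge as drawn. The other molecule, `N#Cc1cccc([C:5]#[C:1]c2ccccc2)c1`, is an alkyne whose triple bond runs between C5 and C1. Each end of that triple bond bears a benzene ring, and neither end bears a hydrogen atom. The ring on C1 is a plain phenyl group. The ring on C5 carries a cyano group, with one ring carbon between the carbon that holds the cyano group and the carbon that holds C5. The two ends of the triple bond differ by that one group.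

Now the bonds. C8 joins the alkyne at both of its ends: C8-C5 forms and C8-C1 forms, two new bonds from one carbon. C5-C1 drops from a triple to a double bond. Every atom of both molecules stays in the product, `N#Cc1cccc([C:5]2=[C:1](c3ccccc3)[C:8]2([F:6])[F:9])c1`. New in it is a three-membered ring of C8, C5 and C1, with the double bond between C5 and C1 inside that ring. C8 is now a ring carbon with four single bonds, two to its fluorines and two to the ring, while C5 holds its cyano-bearing ring and C1 its phenyl group.

Gas phase, electronic energies, barriers from the complex of the two partners; the geometries come from B3LYP-D3(BJ)/def2-SVP. The two molecules first bind to a complex that lies 5.0 kcal/mol below them at B3LYP-D3(BJ)/def2-SVP; from the separated molecules the saddle point stands at 0.6 kcal/mol: the barriers here count from the complex, where the climb starts. Keep basis-set superposition in mind: with a double-zeta basis, partners that sit close use each other's basis functions, so the complex and the saddle point both come out a few kcal/mol too low relative to the separated molecules. At B3LYP-D3(BJ)/def2-SVP this step's barrier is 5.6 kcal/mol, at ωB97M-V/def2-TZVP 9.3 kcal/mol: a move by +3.7 kcal/mol. Its class, 111 steps computed alike, has a median of +3.5 kcal/mol for that change, with eight of ten from +2.4 kcal/mol to +5.5 kcal/mol: this step lies inside that span. For a next step of this class computed alike: add the class's median to the barrier at B3LYP-D3(BJ)/def2-SVP and allow for 2.0 kcal/mol: in eight of ten or more of these steps the sum lay that near the barrier at ωB97M-V/def2-TZVP. For this step the sum is 9.1 kcal/mol and the barrier at ωB97M-V/def2-TZVP 9.3 kcal/mol: 0.2 kcal/mol apart, within the allowance; taken as it is, the barrier at B3LYP-D3(BJ)/def2-SVP misses that at ωB97M-V/def2-TZVP by 3.7 kcal/mol; this step is one of the 111 steps counted.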